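Look at what sits on the reacting atoms in `C[c:4]1nc[cH:9][n:1][n:7]1.COc1ccc([C:8]#[CH:5])cc1>>COc1ccc(-[c:8]2[c:4](C)nc[cH:9][cH:5]2)cc1.[N:1]#[N:7]`. The left-hand ring is six-membered with three nitrogens. In it, C4 carries the methyl group and is bonded to N7, C9 carries a hydrogen and is bonded to N1, and N1 and N7 are bonded to each other. On the alkyne, C8 carries the methoxyphenyl group and C5 carries a hydrogen. Reading across the arrow, C4-C8 forms and C9-C5 forms, so the carbon with the methyl group ends up next to the carbon with the methoxyphenyl group in the new pyridine ring. C4-N7 breaks and N1-C9 breaks, and N1 and N7 leave as dinitrogen.

The step drawn here, read from left to right, is a Diels-Alder reaction of a triazine or pyridazine with an alkyne in which dinitrogen leaves in the same kinetic step. From the saddle point the path followed at this level leads down to the aromatic ring and dinitrogen and passes the bicyclic adduct's geometry without stopping at a minimum.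

The saddle point and the minima on both sides were optimised at B3LYP-D3(BJ)/def2-SVP in gas phase. Every other level here is a single point on those structures. As someone weighing up this reaction, I have two questions. How high is the barrier, and how far does that number differ from level to level? Unless something else is named, barriers are counted from the separated molecules and given in electronic energy, in the gas phase, at B3LYP-D3(BJ)/def2-SVP.

The first change of level swaps the basis set alone. With B3LYP-D3(BJ)/def2-SVP as the reference, B3LYP-D3(BJ)/6-31G(d)//B3LYP-D3(BJ)/def2-SVP gives a barrier, counted from the separated molecules, that is 1.4 kcal/mol lower, in electronic energy in the gas phase. The second change swaps both the functional and the basis set. With B3LYP-D3(BJ)/def2-SVP as the reference, M06-2X/6-311+G(d,p)//B3LYP-D3(BJ)/def2-SVP gives a barrier, counted from the separated molecules, that is 3.9 kcal/mol higher, in electronic energy in the gas phase.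

The barriers themselves come next, with the reference level at the head. Keeping the structures of the saddle point and of the minima on both sides as B3LYP-D3(BJ)/def2-SVP gave them, the barrier in electronic energy above the separated molecules in the gas phase is 18.6 kcal/mol at B3LYP-D3(BJ)/def2-SVP, 17.2 kcal/mol at B3LYP-D3(BJ)/6-31G(d) and 22.5 kcal/mol at M06-2X/6-311+G(d,p).

What separates the two sides of the arrow, with the triazine and the alkyne on the left and the pyridine and dinitrogen on the right? The reference level puts the step at a reaction energy of -94.4 kcal/mol between the separate, relaxed molecules of the two sides, in electronic energy at B3LYP-D3(BJ)/def2-SVP in the gas phase. With the basis set swapped, the calculation comes to a reaction energy of -94.8 kcal/mol between the separate, relaxed molecules of the two sides, in electronic energy at B3LYP-D3(BJ)/6-31G(d)//B3LYP-D3(BJ)/def2-SVP in the gas phase. With both functional and basis set swapped, the step comes out at a reaction energy of -96.5 kcal/mol between the separate, relaxed molecules of the two sides, in electronic energy at M06-2X/6-311+G(d,p)//B3LYP-D3(BJ)/def2-SVP in the gas phase.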